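The question is what number the barrier of this step takes: `C[Si](C)(C)[C@H:2]1[C:4](=O)[CH:1]=[C:8]1Cl>>C[Si](C)(C)/[CH:2]=[C:8](\Cl)[CH:1]=[C:4]=O`.

The reactant on the left is a four-membered ring. C2 carries the trimethylsilyl group and a hydrogen, and it is bonded to the carbonyl carbon C4. C8, the other ring neighbour of C2, carries the chlorine and is double-bonded to C1, which carries a hydrogen. Reading across the arrow, C4-C2 breaks and the ring is gone. C4-C1 rises to a double bond, C8-C2 rises to a double bond, and C1-C8 drops to a single bond.

The step drawn here, read from left to right, is an electrocyclic ring opening of a cyclobutenone to a vinylketene.

How high is the saddle point of this change, and what becomes of that height as the kind of energy changes? From which point on the path does the count start?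

For a reference, unless the sentence names something else, read every energy as electronic energy at ωB97M-V/def2-TZVP on geometries from B3LYP-D3(BJ)/def2-SVP in the gas phase and every barrier as measured from the reactant at its lowest located minimum. On that convention the step has a 26.3 kcal/mol barrier above the reactant at its lowest located minimum, in electronic energy at ωB97M-V/def2-TZVP//B3LYP-D3(BJ)/def2-SVP in the gas phase.

The first correction to the bare electronic energy is the zero-point term. Zero-point energy is the vibrational energy that a molecule keeps even in its ground state. With this term, the step has a 24.7 kcal/mol barrier above the reactant at its lowest located minimum, in electronic energy with zero-point energy at ωB97M-V/def2-TZVP//B3LYP-D3(BJ)/def2-SVP in the gas phase. For the same term, going from electronic energy to electronic energy with zero-point energy at B3LYP-D3(BJ)/def2-SVP in the gas phase lowers the barrier, counted from the reactant at its lowest located minimum, by 1.6 kcal/mol.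

Enthalpy comes next, and the calculation places the step at a 24.7 kcal/mol barrier above the reactant at its lowest located minimum, in enthalpy at ωB97M-V/def2-TZVP//B3LYP-D3(BJ)/def2-SVP in the gas phase. Here, going from electronic energy to enthalpy at B3LYP-D3(BJ)/def2-SVP in the gas phase lowers the barrier, counted from the reactant at its lowest located minimum, by 1.6 kcal/mol.

What does free energy give? The harmonic treatment yields a 24.5 kcal/mol barrier above the reactant at its lowest located minimum, in free energy (harmonic, 1 atm) at ωB97M-V/def2-TZVP//B3LYP-D3(BJ)/def2-SVP in the gas phase. In the same comparison, going from electronic energy to free energy (harmonic, 1 atm) at B3LYP-D3(BJ)/def2-SVP in the gas phase lowers the barrier, counted from the reactant at its lowest located minimum, by 1.8 kcal/mol.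

How does the treatment of the low modes enter? The step then has a 24.6 kcal/mol barrier above the reactant at its lowest located minimum, in free energy (low modes after Grimme, 1 atm) at ωB97M-V/def2-TZVP//B3LYP-D3(BJ)/def2-SVP in the gas phase. Alongside it, going from electronic energy to free energy (low modes after Grimme, 1 atm) at B3LYP-D3(BJ)/def2-SVP in the gas phase lowers the barrier, counted from the reactant at its lowest located minimum, by 1.7 kcal/mol.

The standard state is the remaining choice. The harmonic form now comes to a 24.5 kcal/mol barrier above the reactant at its lowest located minimum, in free energy (harmonic, 1 M) at ωB97M-V/def2-TZVP//B3LYP-D3(BJ)/def2-SVP in the gas phase. The form with treated low modes comes to a 24.6 kcal/mol barrier above the reactant at its lowest located minimum, in free energy (low modes after Grimme, 1 M) at ωB97M-V/def2-TZVP//B3LYP-D3(BJ)/def2-SVP in the gas phase.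

From where else can the count begin? The path has a starting point of its own, and the calculation assigns the step a 26.3 kcal/mol barrier above the minimum at the reactant end of the path, in electronic energy at ωB97M-V/def2-TZVP//B3LYP-D3(BJ)/def2-SVP in the gas phase.

Where does the step lead? The step has a reaction energy that comes to 0.0 kcal/mol between the minima at the two ends of the path, in electronic energy at ωB97M-V/def2-TZVP//B3LYP-D3(BJ)/def2-SVP in the gas phase. It also has a reaction energy that comes to -1.9 kcal/mol between the minima at the two ends of the path, in electronic energy at B3LYP-D3(BJ)/def2-SVP in the gas phase.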